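Exam question: how high is the barrier of the ring closure `CCC/[C:6](=[CH:7]/[CH:5]=[CH2:4])[CH:9]=[CH2:2]>>CCC[C:6]1=[CH:9][CH2:2][CH2:4][CH:5]=[CH:7]1`, and how far does that barrier differ from one surrounding to another?

Answer: one bond forms, C4-C2, between the two methylene ends of the chain. Nothing breaks outright; every other change is a change of bond order. Of the three drawn double bonds, C4-C5 drops to a single bond, C7-C6 drops to a single bond and C9-C2 drops to a single bond. Of the two single bonds inside the chain, C5-C7 rises to a double bond and C6-C9 rises to a double bond.

The reactant is a chain of six carbons, in the order C4, C5, C7, C6, C9, C2, with double and single bonds alternating along it. The propyl group stands on C6, the one chain atom that bears no hydrogen. Each of C5, C7 and C9 bears one hydrogen, and C4 and C2 each bear two. As drawn, the double bond between C7 and C6 carries C5 and C9 on the same side, cis to each other. Joining C4 to C2 closes a ring of six carbons, so the open chain turns into a cyclohexadiene. The product ring runs C6, C9, C2, C4, C5, C7, with one double bond between C6 and C9 and another between C5 and C7, the two linked by the single bond C7-C6. C2 and C4, now neighbours, are the two methylene carbons of the ring. No hydrogen changes its carbon, none of the bonds in the propyl group changes, and that group ends on a ring double bond. The question of height concerns this one step, from the open chain to the ring.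

No structure was relaxed in a solvent: each number there rests on single points at the gas-phase geometries and is set against the gas phase; energies are electronic, at B3LYP-D3(BJ)/def2-SVP, the barrier counted from the minimum at the reactant end of the path; 0.5 kcal/mol or less counts as about the same. The closure of the ring comes with a barrier of 17.8 kcal/mol in the gas phase in the calculation. The conductor-like model raises the barrier by 0.2 kcal/mol in acetonitrile and raises it by 0.1 kcal/mol in toluene: both count as about the same as in the gas phase. SMD lowers the barrier by 0.3 kcal/mol in acetonitrile and lowers it by 0.4 kcal/mol in toluene: both count as about the same as in the gas phase. The conductor-like model and SMD lie within 0.5 kcal/mol of each other in the barrier, for each solvent. Charges are IAO charges. The labelled atoms are the six chain carbons C2, C4, C5, C6, C7 and C9, and at them C4-C2 forms, C5-C7 rises to a double bond, C6-C9 rises to a double bond, C4-C5 drops to a single bond, C7-C6 drops to a single bond and C9-C2 drops to a single bond. Signs aside, the labelled atoms bear about as much charge at the transition state as at the reactant end of the path. Take 100 steps computed alike whose labelled atoms bear about as much charge, signs aside, at the transition state: acetonitrile in the conductor-like model lowers the barrier in 51 of them, leaves it about the same in 33 and raises it in 16; this step is among the 33 with about the same barrier; in SMD acetonitrile leaves this step's barrier about the same.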